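Look at the bonds to be made in `CC[C:5]#[N+:6][CH2-:1].C/[N:7]=[CH:9]/CC(F)F>>CC[C:5]1=[N:6][CH2:1][N:7](C)[C@H:9]1CC(F)F`: two bonds form, C5-C9 and C1-N7, no bond breaks outright, C5-N6 drops from a triple to a double bond, and C9-N7 drops to a single bond. The step drawn here, read from left to right, is a 1,3-dipolar cycloaddition of a nitrile ylide to an imine. Who is who here? Partner A is `[CH2-:1][N+:6]#[C:5]CC`, which bears C1, C5 and N6, and partner B is `C/[N:7]=[CH:9]/CC(F)F`, which bears N7 and C9.

Now read the groups off the drawing, as you would at the board. In partner A, N6 links C5 and C1. C5 carries an ethyl group, and C1 is a methylene end with its two hydrogens. In partner B, N7 carries a methyl group, and C9 carries a difluoroethyl group and keeps its hydrogen. The product, `CCC1=NCN(C)[C@H]1CC(F)F`, holds a ring of five atoms.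

What do you have to settle? How far have C5-C9 and C1-N7 come at the saddle point? Which partner gives electrons to which? What does it cost to bend each partner into shape? How high is the climb, and where does the step end?

Take the geometry. The transition state shows lengths of 2.21 Å for C5-C9 and 2.47 Å for C1-N7 at the transition state. Where do these distances finish? Compare them with a C5-C9 distance of 1.53 Å at the product end of the path and a C1-N7 distance of 1.47 Å.

How far have the bonds come in electronic terms? Bond orders are Wiberg bond orders in the IAO basis and charges are IAO charges, at B3LYP-D3(BJ)/def2-SVP. You find a bond order of 0.32 for C5-C9 at the transition state and a bond order of 0.22 for C1-N7. Next to them stand a bond order of 1.62 for C9-N7 and a bond order of 1.51 for C1-N6. Where does that place the structure on the path? The two forming bonds have made 27% of their change in bond order on average, and the saddle point is early.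

From here on we talk about energies, and barriers are counted from the complex of the two partners; unless something else is named they are given in electronic energy, in the gas phase, at ωB97X-D/def2-TZVP//B3LYP-D3(BJ)/def2-SVP. Which way do the electrons go? Start with the orbitals: the gap from the HOMO of partner A to the LUMO of partner B at B3LYP-D3(BJ)/def2-SVP, 4.9 eV, is smaller than the gap from the HOMO of partner B to the LUMO of partner A at B3LYP-D3(BJ)/def2-SVP, 7.0 eV. Then look at the charge on each molecule. Partner A has given up 0.20 e of charge at the transition state, and partner B has taken up 0.20 e of charge at the transition state.

What is the price of the bending? The electronic distortion energy of partner A at B3LYP-D3(BJ)/def2-SVP in the gas phase, 12.2 kcal/mol, is larger than that of partner B, 7.8 kcal/mol. How strongly do the two bent partners hold on to each other? The calculation finds an electronic interaction energy of -20.4 kcal/mol between the two distorted partners at the transition state at B3LYP-D3(BJ)/def2-SVP in the gas phase.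

Now the path as a whole: the path runs in one stage. How high is the climb? The calculation gives a barrier of 11.3 kcal/mol in electronic energy above the complex of the two partners at ωB97X-D/def2-TZVP//B3LYP-D3(BJ)/def2-SVP in the gas phase. And where does the step end? The computed path closes with a reaction energy in electronic energy between the minima at the two ends of the path at ωB97X-D/def2-TZVP//B3LYP-D3(BJ)/def2-SVP in the gas phase that comes to -61.7 kcal/mol.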